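Student: Which bonds have to be made and broken in `[CH4:9].C=NC(=O)[N:7]=[C:3]=O>>C=NC(=O)[NH:7][C:3](=O)[CH3:9]`, and how high is the barrier of this step in two kinds of calculation?

Tutor: The class of this step gathers steps that start from two molecules, drawn from a public data set and recomputed alike, in each of which, as here, a carbon-carbon bond forms, a hydrogen-nitrogen bond forms, a carbon-hydrogen bond breaks and a carbon-nitrogen double bond becomes a single bond. The class takes in which changing bonds share an atom and leaves out all else in a structure; in size the members go up to 10 non-hydrogen atoms.

The bonds to make are C9-C3 and N7-H9, and the bond to break is C9-H9, while N7-C3 drops to a single bond. One molecule is methane: its carbon, C9, carries H9 and three further hydrogens. The other molecule is an open chain. It starts at a methylene end, double-bonded to a nitrogen; that nitrogen is bonded to a carbonyl carbon, and the carbonyl carbon is bonded to N7. N7 carries no hydrogen and has a double bond to C3, which also has a double bond to an oxygen and likewise carries no hydrogen. At the saddle point the reacting atoms C9, H9, N7 and C3 form a ring of four atoms. What is new in the product lies at two atoms: N7 now bears the former H9, and C3 now bears the methyl group of C9 beside its oxygen and N7.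

Counted from the separated molecules: electronic energies, gas phase, geometries from B3LYP-D3(BJ)/def2-SVP throughout. 69.1 kcal/mol at M06-2X/def2-TZVP, 68.7 kcal/mol at ωB97M-V/def2-TZVP: this step's barrier moves by -0.4 kcal/mol between the two. The 76 steps of its class computed alike show -0.9 kcal/mol in the median for that change, eight of ten between -1.6 kcal/mol and +0.5 kcal/mol: this step lies inside that span. A median move of -0.9 kcal/mol is less than the scatter around it: the allowance counts for more than the median; for a next step of this class computed alike, add the class's median to its barrier at M06-2X/def2-TZVP and allow 1.4 kcal/mol either way for the barrier at ωB97M-V/def2-TZVP: in the class itself that held for eight of ten or more of the steps. Left as it stands, this step's 69.1 kcal/mol at M06-2X/def2-TZVP lies 0.4 kcal/mol from its barrier at ωB97M-V/def2-TZVP; the sum with the median, 68.2 kcal/mol, is 0.5 kcal/mol off, within the allowance; on this step the median added makes the miss larger, not smaller. This step belongs to the 76 steps counted.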